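`CC(C)C[c:7]1[n:9][n:5][cH:3][n:10][n:2]1.C[C:1]#[CH:11]>>CC(C)C[C@@:7]12[N:9]=[N:5][C@@H:3]([N:10]=[N:2]1)[C:1](C)=[CH:11]2`

`Br[c:7]1[n:9][n:5][cH:3][n:10][n:2]1.C[C:1]#[CH:11]>>C[C:1]1=[CH:11][C@:7]2(Br)[N:9]=[N:5][C@H:3]1[N:10]=[N:2]2`

One class holds both reactions shown: taken from left to right as drawn, either one is a Diels-Alder reaction of an azine with an alkyne.

The isobutyl member and the bromo member differ at one position: C7 carries an isobutyl group in the first and a bromine atom in the second. The left-hand side of each reaction holds two molecules. One is a six-membered ring of C7, N9, N5, C3, N10 and N2, with four nitrogen atoms and two carbon atoms. The other is propyne, with its methyl group on C1 and a hydrogen on C11. The right-hand side holds one bicyclic molecule, in which the bridgeheads C7 and C3 are linked by three bridges of two atoms each: N9 and N5, N2 and N10, C11 and C1. In both members two bonds form, C7-C11 and C3-C1, and no bond between the labelled atoms is gone. C7-N2, C7-N9, N10-C3 and N5-C3 each drop to a single bond, N2-N10 and N9-N5 each rise to a double bond, and the C11-C1 triple bond becomes a double bond. On both sides the changed group sits on C7, an atom whose bonds change: on the left-hand side it is a ring carbon between N2 and N9, and on the right-hand side a bridgehead carrying the new C7-C11 bond. The other new bond, at C3, lies across the ring from the group.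

The four numbers rest on the structures optimised in the gas phase; lower means further towards the negative; at 1.0 kcal/mol or less apart, two reaction energies are too close to call; the level B3LYP-D3(BJ)/def2-SVP and electronic energy are common to the four reaction energies; right-hand side less left-hand side, taken between the separate, relaxed molecules of the two sides: that is either member's reaction energy.

The isobutyl member has a reaction energy of -38.2 kcal/mol in the gas phase, the bromo member one of -39.5 kcal/mol; the two differ by 1.3 kcal/mol, with the bromo member the lower.

The reaction energies in a conductor-like polarizable continuum model of toluene are -36.0 kcal/mol (the isobutyl member) and -37.8 kcal/mol (the bromo member): a difference of 1.8 kcal/mol, and the bromo member lies lower.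

Subtracting the isobutyl member's reaction energy from the bromo member's gives the energy of a formal exchange: the bromo member's reaction forwards, the isobutyl member's backwards.

The shifts from the gas phase to the conductor-like model of toluene are +2.2 kcal/mol (the isobutyl member) and +1.7 kcal/mol (the bromo member); the difference was -1.3 kcal/mol and becomes -1.8 kcal/mol: a change of 0.5 kcal/mol.

The count for this class covers 100 pairs built from 84 reactions: the median sizes are 1.9 kcal/mol for the shift of a reaction energy and 0.2 kcal/mol for the change of a difference; in eight pairs out of ten the change stays at 0.4 kcal/mol or less; a lower member can be named in the gas phase in 82 pairs: in the conductor-like model of toluene the same member is lower in 78, the other in none, and the call is too close in 4; the pairs counted for the class include this pair.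

In the case of one more pair from this class, estimate the difference in the conductor-like model of toluene by the one in the gas phase; eight times out of ten the two lie within 0.4 kcal/mol; the ranking is kept in 78 of 82 ranked pairs; one reaction energy alone shifts by 1.9 kcal/mol in the median, at least double the 0.2 kcal/mol of a difference; the counts compare one setting with the other and give no verdict on the continuum model.

In this pair the difference changes by 0.5 kcal/mol, outside the rule's 0.4 kcal/mol; in the gas phase as in the conductor-like model of toluene, the lower reaction energy belongs to the bromo member.

How often such an estimate holds was counted on some computed cases of the class; for further cases it may hold less often.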